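How high is the barrier for `CC(c1cc(Nc2c3cc[nH]c3nc(N3C[C@@H](C(C)C)[N:6](CC3)CCC[CH2:2][Br:7])n2)n[nH]1)(C)C>>n1c(c2c([nH]cc2)nc1N1CC[N+:6]2([C@@H](C1)C(C)C)CCC[CH2:2]2)Nc1cc(C(C)(C)C)[nH]n1.[Br-:7]`, and how long are the two changing bonds at the saddle point?

At first sight the forecaster thought that N6 would attack C2 from behind and expel bromide. The drawing shows a displacement of bromide by an amine of the same chain, which closes a ring. Look at the drawing: N6 sits in a six-membered ring and carries a chain of four carbons that ends in C2 and Br7. N6-C2 forms and C2-Br7 breaks. The product has a new five-membered ring, and it is a cation beside a bromide ion.

The forecaster reasoned that turning two neutral groups into a cation and an anion would be costly. It reasoned that the transition state should therefore be late and strongly polarised. Several things were expected to help. The forecaster judged that the tether would hold the nitrogen lone pair near C2. It expected a new ring of this size to cost little. It thought that only a few chain rotations would be frozen. The forecaster assumed that N6 would be fairly basic, since the aryl-conjugated nitrogen would sit at the far side of the ring. Other things were expected to hinder the step. The isopropyl group beside N6 should impede the approach, and the short tether should bend the attack off the ideal line. The forecaster judged that the large fused-ring part would lie too far off to help the leaving bromide. It concluded that the tether would put the barrier below that of a comparable intermolecular case. It inferred that C2-Br7 should be strongly stretched and that N6-C2 should be well advanced.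

You have the reasoning, so let us turn to the calculation. Both geometries and energies stem from the neural network potential OrbMol v2. The scale is gas-phase free energy (low modes treated after Grimme, 1 atm and 298 K), from the minimum at the start of the path, unless noted.

The calculation gives this step a barrier of 23.7 kcal/mol. The blind guess of 25.0 kcal/mol for the barrier came out 1.3 kcal/mol too high. The step as a whole carries a reaction energy of 7.6 kcal/mol, from one end of the path to the other, the products staying together as an ion pair. The barrier belongs to a single starting conformer.

Next come the two bonds themselves. The Wiberg bond orders are those of GFN2-xTB. The saddle point shows a bond order of 0.35 for N6-C2 in the transition state and a bond order of 0.53 for C2-Br7.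

Take the breaking bond now. The reactant has a C2-Br7 distance of 1.96 Å at the reactant end, and the computed saddle point shows C2-Br7 at 2.52 Å in the transition structure. The forecast of 2.55 Å for C2-Br7 proved 0.03 Å too long.

That leaves the new bond. The product has an N6-C2 separation of 1.52 Å at the product end, and the saddle point has N6-C2 at 2.03 Å in the transition structure. The guess of 2.05 Å for N6-C2 ended up 0.02 Å too long. The potential was trained to match ωB97M-V in def2-TZVPD. The reaction energy is uphill only because nothing solvates the ions in the gas phase: in a polar solvent such a ring closure runs downhill, to the ammonium salt.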